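`O=[C:1]=[CH:8]Br.O=[C:5]=[CH:3]C(F)(F)F`

Bromine sits on C8 of one ketene, right next to the central ketene carbon C1. A trifluoromethyl group sits on C3 of the other ketene, right next to its central carbon C5. C8 and C3 each also carry one hydrogen. Drawn out in full, the step is `O=[C:1]=[CH:8]Br.O=[C:5]=[CH:3]C(F)(F)F>>O=[C:1]1[C@@H:8](Br)[C:5](=O)[C@H:3]1C(F)(F)F`.

The step drawn here, read from left to right, is a [2+2] cycloaddition of two ketenes to a cyclobutane-1,3-dione.

The left side holds two separate molecules, bromoketene and trifluoromethylketene. In the bromoketene, C1 is joined to C8 by a double bond. In the trifluoromethylketene, C5 is joined to C3 by a double bond. The right side holds one molecule, built on a four-membered ring of carbon atoms. Two new bonds appear on the product side. C8-C5 forms, linking the bromine-bearing carbon of one ketene to the central carbon of the other. C1-C3 forms, linking the central carbon of the bromoketene to the carbon that bears the trifluoromethyl group. No link between any two atoms is lost outright. C8-C1 drops to a single bond, and C3-C5 drops to a single bond. The ring runs C1, C8, C5, C3, and the two ketene central carbons stand as its two carbonyl carbons, with one ring carbon between them on either side. The drawing of the product also fixes a configuration at C8 and another at C3, and both atoms are stereocentres there.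

Energies, geometries and harmonic frequencies alike come from B3LYP-D3(BJ)/def2-SVP, gas phase; in this class two molecules become one; both reaction energies are taken between the separate, relaxed molecules of the two sides, the reactant side's energy being taken off the product side's; 298.15 K, every species an ideal gas at 1 atm. For this step the calculation gives a reaction energy of -27.7 kcal/mol in electronic energy and of -11.5 kcal/mol in free energy: its correction is +16.2 kcal/mol. +13.8 kcal/mol is the entropy term by itself: two freely moving molecules have become one, which trades translation and rotation for vibration; zero-point energy and thermal enthalpy make up the other +2.4 kcal/mol of the correction. Over 22,021 computed steps of every class in which two molecules become one (up to 28 non-hydrogen atoms), the corrections centre on a median of +18.1 kcal/mol, with four in five between +16.1 kcal/mol and +19.7 kcal/mol; for a similar step of a class not counted here: add 18.1 kcal/mol to its electronic reaction energy; margin 2.0 kcal/mol. That margin comes from the classes counted, most of them cycloadditions, and does not hold for every class: many steps that join two molecules add only about 15 kcal/mol. Within the class, over 52 counted steps, the correction has its median at +16.6 kcal/mol; +15.8 kcal/mol to +17.3 kcal/mol holds four of five; this step lies inside that range. Knowing the class sharpens the estimate: add 16.6 kcal/mol to the electronic reaction energy of a further step to reach the one in free energy, margin 0.8 kcal/mol, that range's farthest reach from its median; what the margin covers is the correction's spread, not the error of a reaction energy. On this step the coarser rule gives -9.6 kcal/mol against -11.5 kcal/mol computed: 1.9 kcal/mol apart, inside the coarser rule's margin of 2.0 kcal/mol. By the class's median, -27.7 kcal/mol plus 16.6 kcal/mol, the estimate for this step is -11.1 kcal/mol: a gap of 0.4 kcal/mol to the computed -11.5 kcal/mol, inside the class's margin of 0.8 kcal/mol; here the class's rule comes nearer.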